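Which bonds have to be made and which broken in `O=[C:3]=[CH:9]Cl.COC(=O)[CH:7]=[O:4]>>COC(=O)[C@@H:7]1[C@@H:9](Cl)[C:3](=O)[O:4]1`? The step drawn here, read from left to right, is a [2+2] cycloaddition of a ketene with a carbonyl compound to a beta-lactone.

Take the left side one molecule at a time. What is the ketene here? It is `O=[C:3]=[CH:9]Cl`. C3 is the central ketene carbon, with a double bond to an unlabelled oxygen and a double bond to C9. C9 carries one hydrogen and one chlorine atom. And the carbonyl compound? It is `COC(=O)[CH:7]=[O:4]`. C7 is an aldehyde carbon, with one hydrogen, a double bond to O4 and a methyl ester group, attached through the carbonyl carbon of the ester. That ester group has a carbon-oxygen double bond of its own, and you can leave it alone: it stands on C7 on both sides of the arrow.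

Now for the changes. Two new bonds form. C9-C7 joins the chlorine-bearing carbon to the aldehyde carbon, and C3-O4 joins the central ketene carbon to the aldehyde oxygen. What breaks outright? Nothing does. What happens to the two double bonds that react? C9-C3 drops to a single bond, and C7-O4 drops to a single bond. The double bond from C3 to the unlabelled oxygen stays as drawn.

What do you have on the right? The product `COC(=O)[C@@H:7]1[C@@H:9](Cl)[C:3](=O)[O:4]1` holds a new four-membered ring of three carbons and one oxygen. In that ring, C3 bears the carbonyl oxygen, C9 bears hydrogen and chlorine, and C7 bears hydrogen and the ester group, with C7 and C9 drawn as stereocentres.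

Counted from the separated molecules; in this class two molecules meet at the saddle point; all at B3LYP-D3(BJ)/def2-SVP in the gas phase, the geometries and harmonic frequencies too. Added here is the change in zero-point energy, the energy that a molecule's vibrations keep even at absolute zero. A correction of +1.6 kcal/mol leads from 11.2 kcal/mol in electronic energy to 12.8 kcal/mol with zero-point energy. In the 380 reactions counted for this class the median correction is +1.6 kcal/mol, four in five from +1.2 kcal/mol to +1.9 kcal/mol. Among these reactions a correction of +1.6 kcal/mol brought the electronic barrier to the one with zero-point energy, within a margin of 0.4 kcal/mol, in at least four cases in five. Here: 11.2 kcal/mol plus 1.6 kcal/mol makes 12.8 kcal/mol, against 12.8 kcal/mol computed: 0.0 kcal/mol apart, inside the margin.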